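What happens when this bromine-bearing diene meets this aldehyde, and what barrier does each way of joining them have?

Start with the drawing: `Br/[CH:6]=[CH:1]/[CH:4]=[CH2:2].c1cc(C[CH:7]=[O:9])ccn1>>Br[C@H:6]1[CH:1]=[CH:4][CH2:2][C@@H:7](Cc2ccncc2)[O:9]1`. The diene is `Br/[CH:6]=[CH:1]/[CH:4]=[CH2:2]`, a chain of four carbons, C6, C1, C4 and C2, with double bonds between C6 and C1 and between C4 and C2. Bromine sits on C6, and C2 is a bare methylene end. The aldehyde is `c1cc(C[CH:7]=[O:9])ccn1`: C7 holds a double bond to O9 and carries a pyridylmethyl group.

The two ends of the diene must join the two ends of the aldehyde, and there are two ways to pair them. On the meta paths C2-C7 forms and C6-O9 forms, which places the bromine-bearing carbon next to the ring oxygen, as in `Br[C@H:6]1[CH:1]=[CH:4][CH2:2][C@@H:7](Cc2ccncc2)[O:9]1`. On the ortho paths C6-C7 forms and C2-O9 forms, which puts bromine and the pyridylmethyl group on neighbouring ring carbons, as in `Br[C@@H:6]1[CH:1]=[CH:4][CH2:2][O:9][C@H:7]1Cc1ccncc1`. Each pairing comes in two shapes, endo and exo, giving four named paths. The two products just drawn belong to the endo meta and exo ortho paths; the exo meta path ends at `Br[C@@H:6]1[CH:1]=[CH:4][CH2:2][C@@H:7](Cc2ccncc2)[O:9]1` and the endo ortho path at `Br[C@H:6]1[CH:1]=[CH:4][CH2:2][O:9][C@H:7]1Cc1ccncc1`. On each path C7-O9, C1-C6 and C2-C4 drop to single bonds, and C1-C4 rises to a double bond.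

What would one expect from these structures alone? The forecaster reasoned that the bromine would decide the pairing. It reasoned that the bromine would enrich C2 and that C7 would be the electrophilic end of the aldehyde. The forecaster expected that C2 would bond to C7 and that C6 would bond to O9. The forecaster argued that the ortho mode would set two substituents on neighbouring carbons, so both ortho paths should lie above both meta paths. Within each pairing the exo shape should be slightly easier, since the pyridylmethyl group should offer no useful overlap with the diene.

The setting, unless another is named: electronic energy, ωB97M-V/def2-TZVP//B3LYP-D3(BJ)/def2-SVP, the gas phase, with a barrier measured from the separated molecules. The blind forecast that the barriers would rise in the order the exo meta path, the endo meta path, the exo ortho path and the endo ortho path stays open: the calculation does not settle it: in rising order of the barrier in electronic energy above the separated molecules at ωB97M-V/def2-TZVP//B3LYP-D3(BJ)/def2-SVP in the gas phase: the endo meta path, 22.3 kcal/mol, and the endo ortho path, 22.7 kcal/mol, and the exo meta path, 23.0 kcal/mol, and the exo ortho path, 23.3 kcal/mol, about the same.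

Set the two endo paths side by side: the barrier in electronic energy above the separated molecules at ωB97M-V/def2-TZVP//B3LYP-D3(BJ)/def2-SVP in the gas phase of the endo ortho path and that of the endo meta path lie 0.4 kcal/mol apart, which counts as about the same. The endo meta path and the endo ortho path lie too close to name a winner. For the meta pair, the barrier in electronic energy above the separated molecules at ωB97M-V/def2-TZVP//B3LYP-D3(BJ)/def2-SVP in the gas phase of the exo meta path and that of the endo meta path lie 0.7 kcal/mol apart, which counts as about the same. Across all four paths the calculation finds a range of 1.0 kcal/mol between the lowest and the highest value of the barrier in electronic energy above the separated molecules at ωB97M-V/def2-TZVP//B3LYP-D3(BJ)/def2-SVP in the gas phase in the series.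

Now for the transition states themselves, where the reacting atoms form a ring of six atoms on every path. Bond orders are Wiberg bond orders in the IAO basis, at B3LYP-D3(BJ)/def2-SVP.

Start with the endo meta path, whose new bonds are C2-C7 and C6-O9. C2-C7 stands at 54% of its change in bond order at the transition state of the endo meta path, and C6-O9 stands at 25% of its change in bond order. At the transition state of the endo meta path, C6-O9 is less advanced than C2-C7. On average the two forming bonds stand at 39% of their change in bond order at the transition state of the endo meta path, and the transition state of the endo meta path is early.

Turn to the exo ortho path, whose new bonds are C6-C7 and C2-O9. C6-C7 stands at 45% of its change in bond order at the transition state of the exo ortho path, and C2-O9 stands at 39% of its change in bond order. On average the two forming bonds stand at 42% of their change in bond order, and the transition state of the exo ortho path is central.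

The exo meta path makes the same bonds as the endo meta path. C2-C7 stands at 50% of its change in bond order at the transition state of the exo meta path, and C6-O9 stands at 30% of its change in bond order. Comparing the pair, C2-C7 is further along than C6-O9 at the transition state of the exo meta path. On average the two forming bonds stand at 40% of their change in bond order at the transition state of the exo meta path, and the transition state of the exo meta path is central.

The endo ortho path remains. C6-C7 stands at 46% of its change in bond order at the transition state of the endo ortho path, and C2-O9 stands at 39% of its change in bond order. On average the two forming bonds stand at 42% of their change in bond order, and the transition state of the endo ortho path is central.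

One scale sets all four side by side: in rising order of the synchronicity at the transition state: the endo meta path, 0.64; the exo meta path, 0.74; the endo ortho path, 0.91, and the exo ortho path, 0.93, about the same.

Beyond the transition states come the four ring products: in rising order of the reaction energy in electronic energy between the separate, relaxed molecules of the two sides at ωB97M-V/def2-TZVP//B3LYP-D3(BJ)/def2-SVP in the gas phase: the exo meta path, -35.0 kcal/mol; the exo ortho path, -31.7 kcal/mol, and the endo ortho path, -30.9 kcal/mol, about the same; the endo meta path, -29.6 kcal/mol.

The geometries have their own energies as well. The meta pair comes with a barrier of 15.9 kcal/mol in electronic energy above the separated molecules at B3LYP-D3(BJ)/def2-SVP in the gas phase on the endo meta path and a barrier of 17.5 kcal/mol in electronic energy above the separated molecules at B3LYP-D3(BJ)/def2-SVP in the gas phase on the exo meta path. The ortho pair comes with a barrier of 17.0 kcal/mol in electronic energy above the separated molecules at B3LYP-D3(BJ)/def2-SVP in the gas phase on the exo ortho path and a barrier of 16.0 kcal/mol in electronic energy above the separated molecules at B3LYP-D3(BJ)/def2-SVP in the gas phase on the endo ortho path.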